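`CC(O)(C[CH:2](C)O)[C:4](=O)[OH:9]`

Four bonds are at stake, C2-C4, O9-H2, C2-H2 and C4-O9, in this reaction as drawn: `CC(O)(C[CH:2](C)O)[C:4](=O)[OH:9]>>CC1(O)C[C:2](C)(O)[C:4]1=O.[OH2:9]`. The steps of one class all share one pattern of changing bonds between the same elements; in this step a carbon-carbon bond forms, a hydrogen-oxygen bond forms, a carbon-hydrogen bond breaks and a carbon-oxygen bond breaks; the members are steps that start from one molecule, taken from two public data sets and computed anew. For the class it counts which bonds change and which of them share an atom, nothing else in the molecule; no member has more than 10 non-hydrogen atoms.

The starting material is a carboxylic acid, an open chain of five carbons with a methyl branch. C4 is the acid carbon: it carries a double-bonded oxygen and the hydroxyl oxygen O9, and its remaining bond runs to a carbon that bears a methyl group and a hydroxyl group. That carbon is joined through a methylene group to C2, a secondary alcohol carbon that holds a methyl group, a hydroxyl group and H2. C2-H2 breaks at the alcohol carbon, and C4-O9 breaks at the acid carbon. O9 already carries one hydrogen; O9-H2 forms, and O9 becomes the oxygen of water, the second product. At the saddle point the reacting atoms C2, H2, O9 and C4 form a ring of four atoms. The organic product is a cyclobutanone, a four-membered carbon ring closed by the new bond C2-C4. In it C4 is a ketone carbon between two ring carbons, and C2 is a tertiary alcohol carbon that bears no hydrogen.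

Measured from the minimum at the reactant end of the path, the two barriers share one level, B3LYP-D3(BJ)/def2-SVP in the gas phase, which also gave geometries and harmonic frequencies; in this class one molecule passes through the saddle point. At absolute zero the vibrations still hold energy, the zero-point energy; its change up to the saddle point corrects the electronic barrier. For this step the calculation gives 88.1 kcal/mol in electronic energy and 82.9 kcal/mol with zero-point energy: its correction is -5.2 kcal/mol. The class is counted over 34 steps: their median correction is -5.5 kcal/mol, and four in five of them fall between -6.7 kcal/mol and -3.9 kcal/mol; the step told here lies inside that range. An estimate for a further step of the class: its electronic barrier with 5.5 kcal/mol taken off, give or take 1.6 kcal/mol; at least four counted steps in five bear that out. Here: 82.6 kcal/mol with the median correction, 82.9 kcal/mol by the calculation: 0.3 kcal/mol apart, inside the margin.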